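`O=C1CC[N+:3](=[CH2:1])[N-:9]1.COC[CH:7]=[CH2:6]>>COC[C@H:7]1[CH2:1][N:3]2CCC(=O)[N:9]2[CH2:6]1`

`O=C1CC[N+:3](=[CH2:1])[N-:9]1.C1CC1[CH:7]=[CH2:6]>>O=C1CC[N:3]2[CH2:1][C@H:7](C3CC3)[CH2:6][N:9]12`

Each of the two reactions drawn here, read from left to right, is a 1,3-dipolar cycloaddition of an azomethine imine to an alkene.

The single change between the two structures is the group on C7: the methoxymethyl member carries a methoxymethyl group there, the cyclopropyl member a cyclopropyl group. Both reactions share the dipole, a five-membered ring of a carbonyl carbon, two methylene carbons and the adjacent nitrogens N3 and N9. N3 bears the formal positive charge and a double bond to the exocyclic methylene carbon C1; N9 bears the formal negative charge and is bonded to the carbonyl carbon. The partner in each reaction is a terminal alkene, with C6 as its methylene end and C7 as the carbon bearing the group. Two bonds form, C1-C7 and N9-C6, and none breaks. C1-N3 and C7-C6 each drop to a single bond. The varied group therefore sits directly on an atom that gains a bond. In the methoxymethyl member it is attached through a methylene carbon bonded to the ether oxygen; in the cyclopropyl member it is attached through a carbon of the three-membered ring, which stays intact. Each product is neutral and has two fused five-membered rings sharing N3 and N9. The new ring consists of C1, N3, N9, C6 and C7.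

The energies in both media rest on the geometries optimised in the gas phase; at 1.0 kcal/mol or less a gap counts as too close to call; the barriers are given in electronic energy, all of them at B3LYP-D3(BJ)/def2-SVP; for either member a barrier is the height above the separated molecules. In the gas phase one finds a barrier of 4.3 kcal/mol for the methoxymethyl member and of 7.7 kcal/mol for the cyclopropyl member; between the two lies a gap of 3.4 kcal/mol, the methoxymethyl member being the lower. The barriers in a conductor-like polarizable continuum model of acetonitrile are 9.9 kcal/mol for the methoxymethyl member and 12.3 kcal/mol for the cyclopropyl member: the methoxymethyl member has the lower barrier, by 2.4 kcal/mol. Between the gas phase and the conductor-like model of acetonitrile the two barriers move by +5.6 kcal/mol (the methoxymethyl member) and +4.6 kcal/mol (the cyclopropyl member); with its sign, as the cyclopropyl member's barrier less the methoxymethyl member's, the gap reads +3.4 kcal/mol and then +2.4 kcal/mol: a move of 1.0 kcal/mol. Among 94 counted pairs that 113 reactions of the class form, by size, the median move is 4.1 kcal/mol for a barrier and 0.8 kcal/mol for a gap, and eight gaps of ten move by 1.5 kcal/mol or less; taken over the 63 pairs whose gap is called in the gas phase: the same order in the conductor-like model of acetonitrile in 54, the other order in none, too close to call in 9; this pair is among those counted. When a further pair of the class is taken up, take the gap in the gas phase as the estimate of the gap in the conductor-like model of acetonitrile, usually to within 1.5 kcal/mol; the barriers themselves move at least twice as far: 4.1 kcal/mol in the median against 0.8 kcal/mol; none of these numbers says how accurate the continuum model is. Worked on this pair: a move of 1.0 kcal/mol, within the allowance of 1.5 kcal/mol; the order of the two holds, with the methoxymethyl member the lower in the gas phase as in the conductor-like model of acetonitrile.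

How often such an estimate holds was counted on some computed cases of the class; for further cases it may hold less often.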